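How high is the barrier in this step? The step reads: `[Pd+:4]<-1<-2(<-[P:2](CC[P:5]1(C)C)(C)C)(<-[CH:1](C#N)=[CH2:3]2)[c:6]1c(cc(c(c1)[C@@H]1N(C)C(=O)N(C)C1=O)Cl)Cl>>[Pd+:4]<-12(<-[P:2](C)(CC[P:5]1(C)C)C)<-[c:6]1(c(cc(Cl)c([C@H]3C(=O)N(C)C(=O)N3C)c1)Cl)[CH2:3][C@H:1]2C#N`

The step is the shift of an aryl carbon from cationic palladium to a bound alkene. At the start Pd4 bears bis(dimethylphosphino)ethane. The same palladium carries the aryl ring through C6 and the alkene through C1 and C3. The structures and energies come from the neural network potential OrbMol v2. On the aryl ring stand two chlorine atoms and a dimethylhydantoin ring, while C1 carries the nitrile and C3 is the terminal methylene. In the drawing C6-C3 forms while Pd4-C3 breaks and Pd4-C6 loosens. In the end form of the drawing, the former alkene carbons make a chain from palladium to the aryl ring, with the nitrile still on C1. The complex carries one positive charge in all, and no counterion was included.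

The forecaster had the drawing, the kind of step, the method and a note on the starting form, and no number. The forecaster took the diphosphine for a compact, strongly donating chelate with a small bite angle, and pictured the path as mainly a slide of C6 toward the terminal methylene C3. Aryl groups, it reasoned, shift readily because their pi system can keep touching the metal while the new bond forms. It judged that the cationic charge and the cyano-bearing alkene made C3 electrophilic, which favoured attack there and placed the metal on C1, next to the nitrile. Against this it set the strong donors and the electron-poor, chlorinated aryl group, which reduced the nucleophilicity of C6, along with some crowding from the ortho chlorine and the firm hold of the electron-poor alkene through back-donation, and it settled on a barrier of middling height. It judged that swapping a carbon-carbon pi bond and a metal-aryl bond for a carbon-carbon sigma bond and a metal-alkyl bond was clearly downhill, with help from the alpha-cyano group and with ring strain in the chelated product taking back part of the gain. A downhill step pointed to a fairly early to central saddle point, and it allowed Pd4-C6 only a modest stretch, as the aryl carbon remained attached throughout.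

OrbMol v2 imitates ωB97M-V/def2-TZVPD, and a small network taught at this level on like steps corrected the electronic energies. At the start the alkene already lies near the plane of the other ligands, and the cost of turning it from an upright form is not counted. Counting starts at the first minimum, with gas-phase electronic energy. The answer is a barrier of 7.8 kcal/mol. The barrier belongs to one starting conformer. On the barrier the forecaster gave 15.0 kcal/mol, which is 7.2 kcal/mol too high. The second minimum sits 20.3 kcal/mol below the first, which leaves 28.1 kcal/mol for the reverse step. The guess of -15.0 kcal/mol for end minus start lay 5.3 kcal/mol too high.

At the transition state C6-C3 is 2.03 Å; it is 2.68 Å in the first minimum and 1.52 Å in the second minimum. The guess for C6-C3 at the transition state, 2.05 Å, proved 0.02 Å too long. Pd4-C6 is 2.07 Å in the first minimum and 2.14 Å at the saddle point. The guess for Pd4-C6 at the saddle, 2.13 Å, turned out 0.01 Å too short. In the first minimum Pd4-C3 is 2.34 Å, at the transition state 2.32 Å, in the second minimum 2.69 Å. At the saddle point C1-C3 reads 1.43 Å; it is 1.36 Å in the first minimum and 1.54 Å in the second minimum. Pd4-C1 runs from 2.14 Å in the transition structure to 2.08 Å in the second minimum. Pd4-P2 goes from 2.36 Å in the first minimum to 2.29 Å at the saddle and to 2.25 Å in the second minimum. In the first minimum Pd4-P5 is 2.27 Å, at the transition state 2.31 Å, in the second minimum 2.36 Å. The angle P2-Pd4-P5 is 85° at all three points. At the end C6 still fills a site on Pd4, and the drawing gives this looser hold as an arrow. On Pd4, C6 lies opposite P2 at the start and C1 opposite P5 at the end; forms with the ligands rearranged were not computed. Only this one step of the cycle was calculated.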